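Start with the groups on the reacting atoms. In `F[C:9]([CH:2]=[CH2:7])=[CH2:5]` the fluorine sits on C9, an inner carbon of the four-carbon chain C7, C2, C9, C5. C2 carries only a hydrogen, and C7 and C5 are the two methylene ends. In `COC(=O)[C:6](SC)=[CH2:4]` the carbon C6 bears both the methyl ester group and the methylthio group, while its neighbour C4 is an unsubstituted methylene.

Which bonds have to change to reach `COC(=O)[C@:6]1(SC)[CH2:7][CH:2]=[C:9](F)[CH2:5][CH2:4]1`? C7-C6 forms and C5-C4 forms, so a six-membered carbon ring closes in the product. C7-C2 drops to a single bond, C9-C5 drops to a single bond and C6-C4 drops to a single bond. C2-C9 rises to a double bond, which leaves the fluorine on an alkene carbon of the new ring. C6 becomes a quaternary stereocentre next to C7.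

What does the saddle point look like? The reacting atoms form a ring of six atoms there; the diene part is s-cis and the approach is endo. This saddle point and the minima on both sides of it were optimised at B3LYP-D3(BJ)/def2-SVP in the gas phase. Every other level named below is a single point on those structures.

How high is the barrier, and how does the number depend on the level chosen? A convention comes before any energy: the level is B3LYP-D3(BJ)/def2-SVP in the gas phase and the energies are given in electronic energy, unless something else is named; a barrier is counted from the separated molecules.

At the geometry's own level the step has a 12.6 kcal/mol barrier in electronic energy above the separated molecules at B3LYP-D3(BJ)/def2-SVP in the gas phase.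

What comes of keeping the same functional name and exchanging the basis set? That single point yields a 12.5 kcal/mol barrier in electronic energy above the separated molecules at B3LYP-D3(BJ)/6-31G(d)//B3LYP-D3(BJ)/def2-SVP in the gas phase.

What do the two remaining levels give? One of them returns a 16.9 kcal/mol barrier in electronic energy above the separated molecules at M06-2X/6-31G(d)//B3LYP-D3(BJ)/def2-SVP in the gas phase. The other one returns a 19.0 kcal/mol barrier in electronic energy above the separated molecules at ωB97X-D/6-311+G(d,p)//B3LYP-D3(BJ)/def2-SVP in the gas phase.

How much energy lies between the two sides of the step? The optimisation level finds a reaction energy in electronic energy between the separate, relaxed molecules of the two sides at B3LYP-D3(BJ)/def2-SVP in the gas phase that comes to -46.5 kcal/mol. With the other basis set there is a reaction energy in electronic energy between the separate, relaxed molecules of the two sides at B3LYP-D3(BJ)/6-31G(d)//B3LYP-D3(BJ)/def2-SVP in the gas phase that comes to -46.0 kcal/mol. The third level has a reaction energy in electronic energy between the separate, relaxed molecules of the two sides at M06-2X/6-31G(d)//B3LYP-D3(BJ)/def2-SVP in the gas phase that comes to -51.4 kcal/mol. The fourth has a reaction energy in electronic energy between the separate, relaxed molecules of the two sides at ωB97X-D/6-311+G(d,p)//B3LYP-D3(BJ)/def2-SVP in the gas phase that comes to -48.4 kcal/mol.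

What remains is each barrier set against that of the geometry's own level, in the same order. In electronic energy in the gas phase, the change from B3LYP-D3(BJ)/def2-SVP to B3LYP-D3(BJ)/6-31G(d)//B3LYP-D3(BJ)/def2-SVP moves the barrier, counted from the separated molecules, by 0.1 kcal/mol, which counts as about the same. In electronic energy in the gas phase, the change from B3LYP-D3(BJ)/def2-SVP to M06-2X/6-31G(d)//B3LYP-D3(BJ)/def2-SVP raises the barrier, counted from the separated molecules, by 4.4 kcal/mol. In electronic energy in the gas phase, the change from B3LYP-D3(BJ)/def2-SVP to ωB97X-D/6-311+G(d,p)//B3LYP-D3(BJ)/def2-SVP raises the barrier, counted from the separated molecules, by 6.4 kcal/mol.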